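In `N=[C:8]=[CH2:7]`, a ketenimine, the terminal methylene carbon C7 is double-bonded to the central carbon C8, and C8 is double-bonded in turn to a nitrogen that bears one hydrogen. In `[H]/N=C(/N)[C:2](=O)[CH3:5]` the carbonyl carbon C2 bears the oxygen, the methyl carbon C5 and an amidine carbon, which holds an amino group and an imine nitrogen. The reaction as drawn is `N=[C:8]=[CH2:7].[H]/N=C(/N)[C:2](=O)[CH3:5]>>[H]/N=[C:8](/[CH2:7][C:2](=O)/C(N)=N\[H])[CH3:5]`. Two carbon-carbon bonds form, a carbon-carbon bond breaks and a carbon-carbon double bond becomes a single bond: this step and the other members of its class, steps that start from two molecules, taken from a public data set and computed anew, share this pattern of bonds. For the class it counts which bonds change and which of them share an atom, nothing else in the molecules; no member has more than 10 non-hydrogen atoms. The ketenimine supplies C7 and C8 to the reacting atoms, and the keto amidine supplies C2 and C5. C7-C2 forms, joining the methylene carbon to the carbonyl carbon. C5-C8 forms, joining the methyl carbon to the central carbon of the ketenimine. C5-C2 breaks, which detaches the methyl carbon from the carbonyl carbon. C7-C8 drops to a single bond. At the saddle point C2, C7, C8 and C5 stand in a ring of four atoms. In the product `[H]/N=[C:8](/[CH2:7][C:2](=O)/C(N)=N\[H])[CH3:5]`, C7 is a methylene link between C2 and C8, C8 is an imine carbon bearing the methyl group C5 and C7, and C2 is a ketone carbon bearing C7 and the amidine carbon. The two barriers told here count from the separated molecules; in this class two molecules meet at the saddle point; all at B3LYP-D3(BJ)/def2-SVP, geometries and harmonic frequencies too, as ideal gases at 298.15 K and 1 atm each. A free energy of activation holds more than the electronic barrier: the changes in zero-point energy and thermal enthalpy, and the entropy change times minus the temperature. A correction of +13.7 kcal/mol leads from this step's barrier of 55.1 kcal/mol in electronic energy to 68.8 kcal/mol in free energy. By itself the entropy term is +14.1 kcal/mol: two molecules that moved freely are one unit at the saddle point, and that motion is now vibration. Among 186 steps of this class the correction runs from +12.2 kcal/mol to +15.2 kcal/mol in four cases of five, with +13.8 kcal/mol as its median; the step told here lies inside that range. On a further step of the class add 13.8 kcal/mol to the electronic barrier and keep a margin of 1.6 kcal/mol: that held in at least four of five counted steps. This step's own sum, 68.9 kcal/mol, misses the computed 68.8 kcal/mol by 0.1 kcal/mol: inside the margin.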